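I start with what is drawn. The reactant is `Nc1conc1N`, with labels `Nc1c([NH2:8])[cH:3][o:4][n:6]1`. It is a five-membered ring that holds O4 and N6 side by side. C3 is the ring carbon that carries a hydrogen, and it is bonded to O4. The ring carbon next to C3 bears the amino group N8. The ring carbon beyond that one, bonded to N6, bears a second amino group, which keeps its place throughout.

Now the product, `NC(C1=[CH:3][NH2+:8]1)=[N:6][O-:4]`. N8-C3 forms. That closes a three-membered ring of two carbons and N8, and N8 carries a formal positive charge there. C3-O4 breaks. The five-membered ring is open, and O4 stays on N6 with a formal negative charge. So I have two bonds to follow.

What would one expect from the drawings alone? A forecaster reasoned that the amino lone pair would have to push the ring oxygen off C3. It reasoned that the step should open a stabilised ring and should close a three-membered one. It thought that separating charge with nothing around to stabilise it should add to the cost, so it expected a very costly climb. The forecaster reasoned that a product lying high in energy should give a transition state of late character. On the sequence, it reasoned that C3-O4 should loosen before N8 could reach C3, since the nitrogen was thought to be poorly placed in the reactant. The forecaster expected both changes to run through one continuous motion, so it guessed one stage.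

I fix my conventions before I walk. For the energies, energies are given in electronic energy at B3LYP-D3(BJ)/def2-SVP in the gas phase, unless something else is named, and a barrier is counted from the minimum at the reactant end of the path. For the bonds, bond orders are Wiberg bond orders in the IAO basis and charges are IAO charges.

I step to the middle of the walk and look at both bonds on C3. The calculation gives a clear view there: at 50% of the stretch of the path in which the bonds change the electronic energy at B3LYP-D3(BJ)/def2-SVP in the gas phase is 90.5 kcal/mol above the minimum at the reactant end of the path, with N8-C3 at 2.06 Å (bond order 0.20), C3-O4 at 2.23 Å (0.56).

Which bond moves when? For the breaking bond, C3-O4 reaches half of its change at 45% of the stretch of the path in which the bonds change. For the forming bond, N8-C3 reaches half of its change at 69% of that stretch. On the sequence: the blind forecast that C3-O4 would change before N8-C3 along the path holds: along the path N8-C3 lags behind C3-O4.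

Where is the top? The calculation finds that the transition state comes at 80% of the stretch of the path in which the bonds change. On the position: the blind forecast that the transition state would be late holds: judged by how far the bond changes have come, the transition state is late.

How high is it? The calculation gives a barrier of 104.9 kcal/mol in electronic energy above the minimum at the reactant end of the path at B3LYP-D3(BJ)/def2-SVP in the gas phase. On the same geometries it gives a barrier of 106.9 kcal/mol in electronic energy above the minimum at the reactant end of the path at ωB97M-V/def2-TZVP//B3LYP-D3(BJ)/def2-SVP in the gas phase. On the height: the blind forecast of 55.0 kcal/mol for the barrier in electronic energy above the minimum at the reactant end of the path at B3LYP-D3(BJ)/def2-SVP in the gas phase came out 49.9 kcal/mol too low.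

I go on past the top, to the product end. I look at the three-membered ring and at the distance of O4 from C3. According to the calculation, at 98% of the stretch of the path in which the bonds change the electronic energy at B3LYP-D3(BJ)/def2-SVP in the gas phase is 103.2 kcal/mol above the minimum at the reactant end of the path, with N8-C3 at 1.58 Å (bond order 0.79), C3-O4 at 2.78 Å (0.12).

One question is left, the shape of the whole path. On that: the blind forecast that the path would run in one stage holds: the path runs in one stage.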